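The question is which bonds change in the step `COC(=O)[N-:7][N+:5](C)=[CH2:1].C[Se][CH:9]=[CH2:6]>>COC(=O)[N:7]1[N:5](C)[CH2:1][CH2:6][C@@H:9]1[Se]C` and how high its barrier is.

Start with the groups on the reacting atoms. In `COC(=O)[N-:7][N+:5](C)=[CH2:1]` the atom N5 carries a formal plus charge and a methyl group, and a double bond joins it to the methylene end C1. Its other neighbour, N7, carries a formal minus charge and a methoxycarbonyl group. So this molecule has two ends, C1 and N7, with N5 between them. In `C[Se][CH:9]=[CH2:6]` the double bond runs from the unsubstituted methylene end C6 to C9, and C9 carries one hydrogen and a selenium atom with its methyl group. This molecule has two ends as well, one with a substituent and one without.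

Now read the product, `COC(=O)[N:7]1[N:5](C)[CH2:1][CH2:6][C@@H:9]1[Se]C`, to see which end has met which. Its ring is five-membered: going round it, N7 is bonded to N5, N5 to C1, C1 to C6, C6 to C9, and C9 back to N7. Two new bonds form. C1-C6 forms between the two methylene ends, and N7-C9 forms between the nitrogen with the methoxycarbonyl group and the carbon with the selenium group. C1-N5 drops to a single bond, and C6-C9 drops to a single bond. The methyl group stays on N5, and the selenium group stays on C9, which now stands in the ring between N7 and C6. The selenium group and the methoxycarbonyl group therefore sit on neighbouring ring atoms. In the product both N5 and N7 are drawn with no formal charge, and C9 is drawn as a stereocentre. In the calculation the saddle point of this step has the exo shape.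

No structure was relaxed in a solvent: each number there rests on single points at the gas-phase geometries and is set against the gas phase; energies are electronic, at B3LYP-D3(BJ)/def2-SVP, the barrier counted from the complex of the two partners; 0.5 kcal/mol or less counts as about the same. The calculation gives this step a barrier of 10.2 kcal/mol in the gas phase. In acetonitrile the conductor-like model raises the barrier by 0.1 kcal/mol and SMD lowers it by 0.8 kcal/mol: the first counts as about the same as in the gas phase. In toluene the conductor-like model raises the barrier by 0.1 kcal/mol and SMD lowers it by 0.6 kcal/mol: the first counts as about the same as in the gas phase. Between the two solvents in the conductor-like model the barrier does not differ to the tenth of a kcal/mol. Charges are IAO charges. The labelled atoms as drawn are C1, N5 and N7 in the charged molecule and C6 and C9 in the selenium compound, and at them C1-C6 forms, N7-C9 forms, C1-N5 drops to a single bond and C6-C9 drops to a single bond. The labelled atoms bear 0.22 e less charge, whatever its sign, at the transition state than at the reactant end of the path. In every 100 of the 7,221 steps computed alike whose labelled atoms bear over 0.10 e less charge, signs aside, at the transition state, acetonitrile in the conductor-like model lowers the barrier in 31, raises it in 32 and leaves it about the same in 37: this step belongs to the 37 with about the same barrier; in SMD acetonitrile lowers this step's barrier.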